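`Fc1ccccc1C[S@@H+:9][SiH2-:1]>>Fc1ccccc1C[S:9][SiH3:1]`

`Fc1ccc(C[S@H+:9][SiH2-:1])cc1>>Fc1ccc(C[S:9][SiH3:1])cc1`

The two reactions drawn here belong to one class: read from left to right, each is a shift of a hydrogen from sulfur to silicon in the Lewis adduct of a silylene with a single thiol molecule, the second half of the insertion into the S-H bond, computed in the gas phase.

One thing differs between the two structures: the place of the fluorine on the benzene ring. In the 2-fluorophenyl member it stands on the ring carbon next to the one that carries the side chain; in the 4-fluorophenyl member it stands on the ring carbon straight across from that one. The side chain is the same in both: a methylene group joined to S9, which holds H9 and is also bonded to Si1. As drawn, each reactant has a positive charge on S9 and a negative charge on Si1, and Si1 carries two hydrogens besides. In both members one bond forms and one breaks: Si1-H9 forms and S9-H9 breaks. The fluorine sits on neither reacting atom and next to neither: three carbon atoms separate it from S9 in the 2-fluorophenyl member, and five in the 4-fluorophenyl member. Each product is a neutral molecule with no formal charges: S9 has two bonds, one to the methylene carbon and one to Si1, and Si1 carries three hydrogens, the former H9 among them. The ring and its fluorine stay as they were.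

Electronic energy and the level B3LYP-D3(BJ)/def2-SVP apply to every barrier here; the energies in both media rest on the geometries optimised in the gas phase; the two barriers have the same kind of zero: the reactant at its lowest located minimum; gaps of 1.0 kcal/mol or less are left uncalled.

The 2-fluorophenyl member's barrier stands at 17.1 kcal/mol and the 4-fluorophenyl member's at 15.9 kcal/mol in the gas phase; between the two lies a gap of 1.2 kcal/mol, the 4-fluorophenyl member being the lower.

In a conductor-like polarizable continuum model of acetonitrile one finds a barrier of 21.0 kcal/mol for the 2-fluorophenyl member and of 20.2 kcal/mol for the 4-fluorophenyl member: the two lie 0.8 kcal/mol apart, too close to call.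

The change from the gas phase to the conductor-like model of acetonitrile moves the 2-fluorophenyl member's barrier by +3.9 kcal/mol and the 4-fluorophenyl member's by +4.3 kcal/mol; the gap, the 4-fluorophenyl member's barrier less the 2-fluorophenyl member's, goes from -1.2 kcal/mol to -0.8 kcal/mol: a move of 0.4 kcal/mol.

Over 123 counted pairs, made of 117 reactions of this class, 4.0 kcal/mol is the median size of a barrier's move and 0.5 kcal/mol that of a gap's; eight of ten gaps move by 0.9 kcal/mol or less; taken over the 50 pairs whose gap is called in the gas phase: the same order in the conductor-like model of acetonitrile in 31, the other order in none, too close to call in 19; this pair is one of those counted.

With a further pair of the class in view, the gap in the conductor-like model of acetonitrile is usually found within 0.9 kcal/mol of the gap in the gas phase; a barrier by itself moves by 4.0 kcal/mol in the median, at least twice as far as a gap (0.5 kcal/mol); these numbers are on the change of medium alone, not on how true the continuum model is.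

This pair's gap moves by 0.4 kcal/mol, within the allowance of 0.9 kcal/mol; the order of the two is called in the gas phase and too close to call in the conductor-like model of acetonitrile.

How often such an estimate holds was counted on some computed cases of the class; for further cases it may hold less often.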